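`FC(F)[C:5]#[N+:4][S-:3].C1CC[C:9](=[O:1])C1`

A difluoromethyl group sits on C5 of `FC(F)[C:5]#[N+:4][S-:3]`, the carbon at one end of the linear sequence C5, N4, S3, in which N4 bears the formal positive charge and S3 the formal negative charge. The partner is cyclopentanone, `C1CC[C:9](=[O:1])C1`, whose carbonyl carbon C9 carries two ring methylene groups and is double-bonded to O1. The right-hand side is a single molecule, `FC(F)[C:5]1=[N:4][S:3][C:9]2(CCCC2)[O:1]1`. As drawn, from left to right, this step is a 1,3-dipolar cycloaddition of a nitrile sulfide to a carbonyl group.

Two bonds form: C5-O1 joins the nitrile carbon to the carbonyl oxygen, and S3-C9 joins the sulfur to the carbonyl carbon. C5-N4, a triple bond on the left, is a double bond on the right, and O1-C9 drops to a single bond. The formal charges on N4 and S3 are absent from the product. C9 has four neighbours on the right: O1, S3 and the two ring methylene carbons. The product holds two five-membered rings that share one atom: a new ring of oxygen, sulfur, nitrogen and two carbons, and the carbocycle that came from cyclopentanone.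

The comparison is of electronic energies in the gas phase; only the level of the energy changes: the geometries are those of B3LYP-D3(BJ)/def2-SVP; each reaction energy is taken between the separate, relaxed molecules of the two sides. For this step the calculation gives a reaction energy of -35.1 kcal/mol at B3LYP-D3(BJ)/def2-SVP and of -32.2 kcal/mol at B3LYP-D3(BJ)/def2-TZVP; that is a shift of +2.9 kcal/mol. Within the class, over 63 counted steps, the median shift is +2.9 kcal/mol, with eight of ten between +2.2 kcal/mol and +3.5 kcal/mol; this step is among those counted and lies inside that span. With a further step of this class in hand, the estimate of the reaction energy at B3LYP-D3(BJ)/def2-TZVP is the value at B3LYP-D3(BJ)/def2-SVP plus 2.9 kcal/mol, usually to within 0.7 kcal/mol, that span's farthest reach from its median; it is the shift's spread that the margin measures: how near either level comes to the true value is another matter. On this step -35.1 kcal/mol plus 2.9 kcal/mol gives -32.2 kcal/mol, which is the value computed at B3LYP-D3(BJ)/def2-TZVP to the tenth.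

How often such an estimate holds was counted on some computed cases of the class; for further cases it may hold less often.

On the same geometries the more reliable ωB97M-V/def2-TZVP gives this step a reaction energy of -43.7 kcal/mol.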